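Question: what does the step `CC(=O)OC[n:3]1[n:2][c:8](-c2ccccc2)[o:7][c:4]1=O>>CC(=O)OC[N-:3][N+:2]#[C:8]c1ccccc1.O=[C:4]=[O:7]` do to its bonds, and what stands at its reacting atoms?

The bonds to be broken are C8-O7 and N3-C4, and C8-N2 and C4-O7 gain bond order. As drawn, from left to right, this step is a loss of carbon dioxide from a 1,3,4-oxadiazol-2(3H)-one to a nitrile imine. The reactant `CC(=O)OC[n:3]1[n:2][c:8](-c2ccccc2)[o:7][c:4]1=O` is built on a five-membered ring that runs N3, N2, C8, O7, C4 and back to N3. C4 is the carbonyl carbon of this ring, joined to N3, to O7 and, by a double bond, to an oxygen outside the ring. C8 lies between N2 and O7 and carries a phenyl group. N3 carries an acetoxymethyl group, whose methylene carbon is the atom attached to the ring. With C8-O7 and N3-C4 broken, the ring is open and the reactant gives two molecules. One is `CC(=O)OC[N-:3][N+:2]#[C:8]c1ccccc1`, the nitrile imine: in it C8-N2 is a triple bond, N2 bears a formal positive charge, and N3, which holds the acetoxymethyl group, bears a formal negative charge. The other is `O=[C:4]=[O:7]`, carbon dioxide, in which C4-O7 rises to a double bond and C4 has the oxygen from outside the ring as its second double-bonded partner.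

No structure was relaxed in a solvent model: each such model acts on the gas-phase geometries as they are; the barriers told here are electronic energies, all at B3LYP-D3(BJ)/def2-SVP; as its zero a barrier has the reactant at its lowest located minimum. This step has a barrier of 51.3 kcal/mol in the gas phase and one of 49.4 kcal/mol in a conductor-like polarizable continuum model of toluene, a shift of -1.9 kcal/mol with the change of medium. With 111 steps of this class counted, this change of medium moves the barrier by -2.1 kcal/mol in the median; -2.8 kcal/mol to -1.4 kcal/mol covers eight of ten steps; this step, itself counted, lies within that span. As for a further step of this class, the estimate of the barrier in the conductor-like model of toluene is the value in the gas phase less 2.1 kcal/mol; that estimate has a margin of 0.7 kcal/mol, the span's greatest distance from the median; the margin is as wide as the shift scatters in the class and says nothing of a model's accuracy. This step's barrier by the rule is 51.3 kcal/mol less 2.1 kcal/mol, which is 49.2 kcal/mol, beside 49.4 kcal/mol computed in the conductor-like model of toluene, so that 0.2 kcal/mol lies between the two, inside the margin; had nothing been taken off, 1.9 kcal/mol would lie between the two.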